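Read the groups on the reacting atoms straight off `CC(=O)c1cccc([C:8]#[N+:9][S-:5])c1.C[CH:3]=[CH2:7]>>CC(=O)c1cccc([C:8]2=[N:9][S:5][C@H:3](C)[CH2:7]2)c1`: C8 carries a benzene ring, C3 carries a methyl group and a hydrogen, and C7 carries two hydrogens. The step drawn here, read from left to right, is a 1,3-dipolar cycloaddition of a nitrile sulfide to an alkene.

The left-hand molecule is the nitrile sulfide, built on a chain of three atoms, C8, N9 and S5, with the benzene ring joined at C8. The bond C8-N9 is drawn as a triple bond. N9 bears a formal positive charge and S5 a formal negative charge, so the molecule as a whole is neutral. N9 and S5 carry no substituents. The benzene ring has a second substituent, an acetyl group, meta to C8, and none of its bonds changes in this step.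

The other molecule is propene, with the double bond C7-C3. C7 is its methylene end, and C3 is the alkene carbon that holds the methyl group.

The two ends of the three-atom chain pair with the two alkene carbons. C8-C7 forms, joining the aryl-bearing carbon to the methylene end, and S5-C3 forms, joining sulfur to the methyl-bearing carbon. C8-N9 drops to a double bond, and C7-C3 drops to a single bond.

The product has a new five-membered ring that holds carbon, nitrogen and sulfur, with the formal charges gone. C7 is now a ring methylene, and C3 is a ring carbon drawn with a defined configuration.

Counted from the separated molecules: electronic energies, gas phase, geometries from B3LYP-D3(BJ)/def2-SVP throughout. This step's barrier reads 10.4 kcal/mol at M06-2X/def2-TZVP and 9.1 kcal/mol at ωB97M-V/def2-TZVP, a move by -1.3 kcal/mol. For that change the class's median is -1.4 kcal/mol over 453 steps computed alike; eight of ten lie between -2.0 kcal/mol and -0.9 kcal/mol; this step lies inside that span. The barrier at M06-2X/def2-TZVP with the class's median added came within 0.6 kcal/mol of the barrier at ωB97M-V/def2-TZVP in eight of ten or more of these steps: allow for as much on a next step of the class. For this step the sum is 9.0 kcal/mol and the barrier at ωB97M-V/def2-TZVP 9.1 kcal/mol: 0.1 kcal/mol apart, within the allowance.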